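Study notes, one reaction: `CC(=O)[N-:1][N+:9](C)=[CH2:6].CCO[C:2]#[CH:5]>>CCO[C:2]1=[CH:5][CH2:6][N:9](C)[N:1]1C(C)=O`. C6-C5 forms between the methylene end of the left-hand molecule and the hydrogen-bearing alkyne carbon, and N1-C2 forms between the nitrogen end of that molecule and the alkyne carbon bearing oxygen; C6-N9 drops to a single bond, C5-C2 goes from triple to double, and no bond breaks outright. The left-hand molecule is neutral overall, with separated formal charges: N1 carries the minus and an acetyl group, N9 carries the plus and a methyl group, and C6 is a methylene carbon on N9. The right-hand molecule is ethoxyacetylene, an alkyne with one hydrogen on C5 and the ethoxy group on C2. The product has one new ring of five atoms, with two nitrogens side by side in it. In that ring N1 and N9 carry no formal charge, C6 sits as a methylene between N9 and C5, and C2 bears the ethoxy group and N1 on the ring's one double bond.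

Of this reaction's class 42 reactions are computed by us and summarised on a card (the numbers of one class's reactions, counted together); each is, as drawn, a 1,3-dipolar cycloaddition of an azomethine imine to an alkyne; these reactions all pair an azomethine imine with a terminal alkyne; the card takes, of each reaction, the path that bonds the substituted carbon of the alkyne to the nitrogen end of the dipole. All energies here are electronic, at ωB97M-V/def2-TZVP//B3LYP-D3(BJ)/def2-SVP in the gas phase, and a barrier is measured from the separated molecules. The card's barriers: median 9.9 kcal/mol; eight in ten from 4.4 kcal/mol to 13.3 kcal/mol. On its own members, one left out at a time, the card's estimate errs by 2.7 kcal/mol on the mean and stays within two kcal/mol for 43% of them. Left out in its turn, this reaction is given 10.0 kcal/mol. The calculation on this reaction itself puts the barrier at 9.9 kcal/mol. The range of eight in ten of the card's barriers has this one inside it. At 0.1 kcal/mol too high, the estimate's miss is smaller than the card's mean error of 2.7 kcal/mol. At the saddle point, C6-C5 spans 2.05 Å to 2.28 Å over the card's middle eight tenths, is estimated at 2.15 Å and calculated at 2.13 Å; N1-C2 spans 2.39 Å to 2.62 Å over the card's middle eight tenths, is estimated at 2.50 Å and calculated at 2.61 Å.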